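What do the structures actually show? The reaction as drawn is `CC[C:5]#[N+:1][N-:9]C.CO/[CH:8]=[CH:3]/C>>CC[C:5]1=[N:1][N:9](C)[C@H:3](C)[C@H:8]1OC`. C5 carries an ethyl group and is triply bonded to N1, which bears the positive charge. N9 bears the negative charge and a methyl group. In the other molecule, C8 carries a methoxy group, C3 carries a methyl group, and a double bond joins the two.

As drawn, from left to right, this step is a 1,3-dipolar cycloaddition of a nitrile imine to an alkene.

What must change? Two bonds form, C5-C8 and N9-C3. C8-C3 drops to a single bond, and C5-N1 stands as a double bond in the product. The product holds a five-membered ring.

What could be foreseen from this alone? The forecaster expected the methoxy group to push electron density onto C3. The forecaster reasoned that the best overlap would join C5 to C3. It reasoned that the pairing drawn here would give a weaker charge transfer between the two molecules. The forecaster expected this barrier to exceed that of the opposite pairing, though small distortion penalties should temper it. The forecaster reasoned that the reaction energy should come from turning two pi bonds into two sigma bonds and from relieving the charge separation of the dipole.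

Those are expectations, so what has to be fixed before any number means anything? The convention has to be named: here the level is ωB97M-V/def2-TZVP//B3LYP-D3(BJ)/def2-SVP in the gas phase, energies are told in electronic energy and a barrier is measured from the separated molecules, save where something else is named. On those terms, the calculation gives a 10.1 kcal/mol barrier above the separated molecules, in electronic energy at ωB97M-V/def2-TZVP//B3LYP-D3(BJ)/def2-SVP in the gas phase. The blind forecast of 13.0 kcal/mol for the barrier in electronic energy above the separated molecules at ωB97M-V/def2-TZVP//B3LYP-D3(BJ)/def2-SVP in the gas phase was 2.9 kcal/mol too high.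

Is a bare electronic figure enough? Zero-point energy is the vibrational energy that a molecule keeps even in its lowest state. With that term included, the saddle point stands at a 10.7 kcal/mol barrier above the separated molecules, in electronic energy with zero-point energy at ωB97M-V/def2-TZVP//B3LYP-D3(BJ)/def2-SVP in the gas phase. Enthalpy is the next thing to ask for, and it brings a 10.3 kcal/mol barrier above the separated molecules, in enthalpy at ωB97M-V/def2-TZVP//B3LYP-D3(BJ)/def2-SVP in the gas phase. Free energy comes after that, and the calculation shows a 23.3 kcal/mol barrier above the separated molecules, in free energy (harmonic, 1 atm) at ωB97M-V/def2-TZVP//B3LYP-D3(BJ)/def2-SVP in the gas phase. The low modes need a treatment of their own, which yields a 23.9 kcal/mol barrier above the separated molecules, in free energy (low modes after Grimme, 1 atm) at ωB97M-V/def2-TZVP//B3LYP-D3(BJ)/def2-SVP in the gas phase.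

Does the standard state matter? The harmonic treatment now gives a 21.4 kcal/mol barrier above the separated molecules, in free energy (harmonic, 1 M) at ωB97M-V/def2-TZVP//B3LYP-D3(BJ)/def2-SVP in the gas phase. With the low modes treated as well, the figure is a 22.0 kcal/mol barrier above the separated molecules, in free energy (low modes after Grimme, 1 M) at ωB97M-V/def2-TZVP//B3LYP-D3(BJ)/def2-SVP in the gas phase.

And how much hangs on the method? With the saddle point and the minima on both sides kept as optimised at B3LYP-D3(BJ)/def2-SVP, the barrier in electronic energy above the separated molecules in the gas phase comes to 6.3 kcal/mol at B3LYP-D3(BJ)/def2-SVP, 14.0 kcal/mol at B3LYP/6-31G(d), 8.3 kcal/mol at M06-2X/6-31G(d), 9.1 kcal/mol at ωB97X-D/def2-SVP and 10.1 kcal/mol at ωB97M-V/def2-TZVP. Each comparison needs its reference, so take them one at a time. With B3LYP-D3(BJ)/def2-SVP as the reference, B3LYP/6-31G(d)//B3LYP-D3(BJ)/def2-SVP gives a barrier, counted from the separated molecules, that is 7.7 kcal/mol higher, in electronic energy in the gas phase. The next comparison runs the same way: With B3LYP-D3(BJ)/def2-SVP as the reference, M06-2X/6-31G(d)//B3LYP-D3(BJ)/def2-SVP gives a barrier, counted from the separated molecules, that is 2.0 kcal/mol higher, in electronic energy in the gas phase. One remains: With B3LYP-D3(BJ)/def2-SVP as the reference, ωB97X-D/def2-SVP//B3LYP-D3(BJ)/def2-SVP gives a barrier, counted from the separated molecules, that is 2.8 kcal/mol higher, in electronic energy in the gas phase.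

Where does the step lead? The calculation assigns a -53.9 kcal/mol reaction energy between the minima at the two ends of the path, in electronic energy at B3LYP-D3(BJ)/def2-SVP in the gas phase. The path also has a -62.2 kcal/mol reaction energy between the minima at the two ends of the path, in electronic energy at ωB97M-V/def2-TZVP//B3LYP-D3(BJ)/def2-SVP in the gas phase. The step shows a -67.6 kcal/mol reaction energy between the separate, relaxed molecules of the two sides, in electronic energy at ωB97M-V/def2-TZVP//B3LYP-D3(BJ)/def2-SVP in the gas phase. As for the energy of the whole step, the blind forecast of -52.0 kcal/mol for the reaction energy in electronic energy between the separate, relaxed molecules of the two sides at ωB97M-V/def2-TZVP//B3LYP-D3(BJ)/def2-SVP in the gas phase was 15.6 kcal/mol too high.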